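Start with what the drawing of `N/[N:3]=[N:9]/[CH:1]=[CH2:4]` offers. C4 is a terminal methylene carbon, doubly bonded to C1. C1 carries one hydrogen and is singly bonded to N9. N9 is doubly bonded to N3, and N3 bears an amino group as its only other neighbour. The chain C4, C1, N9, N3 thus alternates double, single, double, with the amino group hanging off one end and nothing but hydrogens at the other.

The product `N[N:3]1[N:9]=[CH:1][CH2:4]1` is a ring made from those same four atoms. To get there, C4-N3 forms as the one new bond. In the drawn structures C1-C4 drops to a single bond, C1-N9 rises to a double bond, and N3-N9 drops to a single bond. The amino group stays on N3 throughout and takes no part in the bond changes. At the saddle point the reacting atoms form a ring of four atoms.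

That much a chemist can read from the page. What the page leaves open is the cost. How high is the barrier for bringing the two chain ends together? And how much does that number move when the same geometries are handed to a different level of theory?

A word on conventions comes before any energy: the level is B3LYP-D3(BJ)/def2-SVP in the gas phase and the energies are given in electronic energy, unless something else is named; a barrier is counted from the minimum at the reactant end of the path.

For the climb to the saddle point, the calculation finds that on the geometries optimised at B3LYP-D3(BJ)/def2-SVP, the saddle point's and those of the minima on both sides, the barrier in electronic energy above the minimum at the reactant end of the path in the gas phase comes to 40.2 kcal/mol at B3LYP-D3(BJ)/def2-SVP, 40.4 kcal/mol at B3LYP/def2-SVP, 40.6 kcal/mol at M06-2X/def2-TZVP and 39.4 kcal/mol at ωB97M-V/def2-TZVP.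

Next come the reaction energies, taken in the same order of levels. At the geometry's own level the calculation gives a 23.1 kcal/mol reaction energy in electronic energy between the minima at the two ends of the path at B3LYP-D3(BJ)/def2-SVP in the gas phase. With the next level the ring closure comes out with a 23.4 kcal/mol reaction energy in electronic energy between the minima at the two ends of the path at B3LYP/def2-SVP//B3LYP-D3(BJ)/def2-SVP in the gas phase. The third level gives an 18.9 kcal/mol reaction energy in electronic energy between the minima at the two ends of the path at M06-2X/def2-TZVP//B3LYP-D3(BJ)/def2-SVP in the gas phase. The fourth gives a 17.9 kcal/mol reaction energy in electronic energy between the minima at the two ends of the path at ωB97M-V/def2-TZVP//B3LYP-D3(BJ)/def2-SVP in the gas phase.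

Now back to the barrier, and to how each other level stands against the geometry's own. According to the calculation, going from B3LYP-D3(BJ)/def2-SVP to B3LYP/def2-SVP//B3LYP-D3(BJ)/def2-SVP, in electronic energy in the gas phase, moves the barrier, counted from the minimum at the reactant end of the path, by 0.3 kcal/mol, which counts as about the same. For the next level in line, going from B3LYP-D3(BJ)/def2-SVP to M06-2X/def2-TZVP//B3LYP-D3(BJ)/def2-SVP, in electronic energy in the gas phase, moves the barrier, counted from the minimum at the reactant end of the path, by 0.4 kcal/mol, which counts as about the same. For the remaining level, going from B3LYP-D3(BJ)/def2-SVP to ωB97M-V/def2-TZVP//B3LYP-D3(BJ)/def2-SVP, in electronic energy in the gas phase, moves the barrier, counted from the minimum at the reactant end of the path, by 0.8 kcal/mol, which counts as about the same.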